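`Clc1ccc([C:5]#[N+:7][S-:6])cc1.CS[C:2]#[C:8]C`

You asked: when the group on C2 of the alkyne is changed, what else changes along with the barrier of the ring closure?

Let us start at that one position, C2, the alkyne carbon that carries the varied group. Four groups are tried there: methylthio in `C[C:8]#[C:2]SC`, methoxy in `C[C:8]#[C:2]OC`, difluoromethyl in `C[C:8]#[C:2]C(F)F` and bromo in `C[C:8]#[C:2]Br`. The other alkyne carbon, C8, carries a methyl group in every member, and the partner is `[S-:6][N+:7]#[C:5]c1ccc(Cl)cc1` throughout. In that partner the atoms run C5, N7, S6: a carbon bonded to the chlorophenyl ring, a nitrogen with a formal positive charge and a sulfur with a formal negative charge.

Written out for the methylthio member, the reaction is `Clc1ccc([C:5]#[N+:7][S-:6])cc1.CS[C:2]#[C:8]C>>CS[c:2]1[c:5](-c2ccc(Cl)cc2)[n:7][s:6][c:8]1C`. What all four share can be read off that line. Two bonds form, C5-C2 and S6-C8, and no bond breaks as drawn. C5-N7 and C2-C8, each drawn as a triple bond in the reactants, end up as ring bonds. The product, `CS[c:2]1[c:5](-c2ccc(Cl)cc2)[n:7][s:6][c:8]1C` in the methylthio member, is drawn with a five-membered ring holding one sulfur, one nitrogen and three carbons. In that ring C2 is bonded to C5 and C8, and S6 is bonded to C8 and N7.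

What differs sits directly on a reacting atom: the varied group is bonded to C2, one of the two alkyne carbons that take up a new bond. Sorted by the atom that joins the group to C2, the members fall into three kinds. In the methylthio and methoxy members that atom carries a methyl group, and it is sulfur in one and oxygen in the other. In the difluoromethyl member a carbon with two fluorines and one hydrogen stands on C2. In the bromo member a single bromine atom stands there.

Three things are open. How high is the barrier in each member? How far have the new bonds come at the top of the climb? And which other quantity goes along with the barrier from member to member?

The barrier comes first. Unless something else is named, an energy here is an electronic energy at ωB97M-V/def2-TZVP on geometries from B3LYP-D3(BJ)/def2-SVP in the gas phase, and a barrier is counted from the complex of the two partners. In the calculation, in rising order of the barrier in electronic energy above the complex of the two partners at ωB97M-V/def2-TZVP//B3LYP-D3(BJ)/def2-SVP in the gas phase: the difluoromethyl member, 17.3 kcal/mol; the methylthio member, 18.4 kcal/mol, and the bromo member, 19.0 kcal/mol, about the same; the methoxy member, 20.3 kcal/mol. That gives the series a range of 3.0 kcal/mol between the lowest and the highest value of the barrier in electronic energy above the complex of the two partners at ωB97M-V/def2-TZVP//B3LYP-D3(BJ)/def2-SVP in the gas phase in the series.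

Now the two ends of the path. For these the calculation gives, in rising order of the reaction energy in electronic energy between the minima at the two ends of the path at ωB97M-V/def2-TZVP//B3LYP-D3(BJ)/def2-SVP in the gas phase: the methoxy member, -84.8 kcal/mol; the bromo member, -83.1 kcal/mol; the difluoromethyl member, -80.9 kcal/mol; the methylthio member, -77.7 kcal/mol.

Does the reaction energy go along with the barrier here?

Among the four members, in four of the five pairs that differ in both, the lower barrier in electronic energy above the complex of the two partners at ωB97M-V/def2-TZVP//B3LYP-D3(BJ)/def2-SVP in the gas phase goes with the higher reaction energy between the minima at the two ends of the path, in the other one with the lower.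

Next come the two new bonds at the transition state. For these and for the charges, bond orders are Wiberg bond orders in the IAO basis and charges are IAO charges, at B3LYP-D3(BJ)/def2-SVP. How far has each bond come? The transition state is early in all four members. For the C5-C2 bond the optimised structures have, in rising order of the length of C5-C2 at the transition state: the methoxy member, 2.30 Å; the difluoromethyl member, 2.35 Å, and the methylthio member, 2.36 Å, and the bromo member, 2.38 Å, about the same.

Bond order is the next measure to ask about. Take the methoxy member, with oxygen on C2. C5-C2 stands at 19% of its change in bond order at the transition state of the methoxy member, and S6-C8 stands at 18% of its change in bond order. C5-C2 and S6-C8 are about equally far along at the transition state of the methoxy member. And the other three members? S6-C8 and C5-C2 are about equally far along at the transition state of the methylthio member, and at the transition state of the bromo member, S6-C8 and C5-C2 are about equally far along. At the transition state of the difluoromethyl member, S6-C8 and C5-C2 are about equally far along.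

That leaves the charges on the two alkyne carbons, beginning with C2, the carbon that bears the group. The calculation has C2 with a charge of -0.28 e at the transition state of the methylthio member and C2 with a charge of 0.07 e at the transition state of the methoxy member. Beside these stand C2 with a charge of -0.16 e at the transition state of the difluoromethyl member and C2 with a charge of -0.26 e at the transition state of the bromo member.

Does the charge on C2 go along with the barrier here?

Among the four members, in three of the five pairs that differ in both, the lower barrier in electronic energy above the complex of the two partners at ωB97M-V/def2-TZVP//B3LYP-D3(BJ)/def2-SVP in the gas phase goes with the more negative charge on C2 at the transition state, in the other two with the more positive: the two do not go one way together.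

Now C8, the carbon that carries the methyl group. On this atom the optimised geometries carry C8 with a charge of -0.04 e at the transition state of the methylthio member and C8 with a charge of -0.11 e at the transition state of the methoxy member. Next to them come C8 with a charge of 0.02 e at the transition state of the difluoromethyl member and C8 with a charge of -0.02 e at the transition state of the bromo member.

Does the charge on C8 go along with the barrier here?

Among the four members, in every pair that differs in both, the lower barrier in electronic energy above the complex of the two partners at ωB97M-V/def2-TZVP//B3LYP-D3(BJ)/def2-SVP in the gas phase goes with the more positive charge on C8 at the transition state.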